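`[N-:8]=[N+:1]=[O:4].CCC(=O)[C:7](C)=[CH2:3]>>CCC(=O)[C@@:7]1(C)[N:8]=[N:1][O:4][CH2:3]1`

`[N-:8]=[N+:1]=[O:4].C[C:7](CC#N)=[CH2:3]>>C[C@:7]1(CC#N)[N:8]=[N:1][O:4][CH2:3]1`

Read from left to right, both reactions drawn here are of one class: each is a 1,3-dipolar cycloaddition of nitrous oxide to an alkene.

The two structures differ in one group on C7: the propanoyl member carries a propanoyl group there, and the cyanomethyl member a cyanomethyl group. In the propanoyl member the carbonyl carbon of that group is bonded directly to C7 and also bears an ethyl group. In the cyanomethyl member a methylene carbon is bonded to C7, and that carbon bears the cyano group. The rest of the drawing is common to both members. One reactant is nitrous oxide, a chain of three atoms, N8, N1 and O4, with N1 in the centre and formally positive and N8 formally negative. The other is an alkene whose double bond joins C3, a terminal methylene carbon, to C7, which also bears a methyl group. Two bonds form: O4-C3, and N8-C7 at the atom that carries the changed group. The C3-C7 double bond drops to a single bond, and the O4-N1 double bond drops to a single bond. Each product is a ring of five atoms, running C3, O4, N1, N8, C7, with a double bond between N8 and N1 as drawn. In each product C7 is a ring carbon with four different neighbours: C3, N8, the methyl group and the changed group.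

No lower barrier is named where the two lie within 1.0 kcal/mol; every barrier below is an electronic energy at B3LYP-D3(BJ)/def2-SVP; both media use one set of geometries, optimised in the gas phase; the two barriers have the same kind of zero: the separated molecules.

In the gas phase, the propanoyl member has a barrier of 23.7 kcal/mol and the cyanomethyl member one of 25.1 kcal/mol; the propanoyl member's is the lower by 1.4 kcal/mol.

The propanoyl member comes to a barrier of 24.1 kcal/mol in a conductor-like polarizable continuum model of toluene, the cyanomethyl member to one of 25.4 kcal/mol; the propanoyl member's is the lower by 1.3 kcal/mol.

From the gas phase to the conductor-like model of toluene the propanoyl member's barrier moves by +0.4 kcal/mol and the cyanomethyl member's by +0.3 kcal/mol: the gap (the cyanomethyl member's barrier less the propanoyl member's) goes from +1.4 kcal/mol to +1.3 kcal/mol and so moves by 0.1 kcal/mol.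

With 214 pairs of 201 reactions of this class counted, the sizes of the moves have these medians: 0.2 kcal/mol for a barrier, 0.2 kcal/mol for a gap; for eight of ten gaps the move is 0.5 kcal/mol or less; among the 120 pairs with a called gap in the gas phase the order is the same in the conductor-like model of toluene for 114, the other way round for none and too close to call for 6; this pair is among those counted.

Turning to a further pair of the class, the gap in the conductor-like model of toluene is estimated as the gap in the gas phase, plus or minus 0.5 kcal/mol in eight cases of ten; a single barrier moves no further here than a gap: 0.2 kcal/mol in the median against 0.2 kcal/mol; these numbers are on the change of medium alone, not on how true the continuum model is.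

This pair's own move of the gap, 0.1 kcal/mol, lies within the 0.5 kcal/mol that covers eight cases of ten; and the order stands: the lower barrier is the propanoyl member's in the gas phase and in the conductor-like model of toluene.

How often such an estimate holds was counted on some computed cases of the class; for further cases it may hold less often.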